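Question: how high is the barrier of the step `C[N+:8](C)(C)[N-:3][C:2](=[O:9])[c:1]1cc(F)cc(F)c1>>C[N:8](C)C.Fc1cc(F)c[c:1]([N:3]=[C:2]=[O:9])c1` at each level of theory, once one set of optimised structures is in hand?

One bond forms and two break: C1-N3 forms, C1-C2 breaks and N3-N8 breaks. C2-N3 rises to a double bond. In the reactant, the ring carbon C1 stands on C2, and the ring bears two fluorine atoms. C2 also carries O9 and N3. N3 has a formal negative charge and links C2 to N8, which has a formal positive charge and three methyl groups. On the product side, N8 is a neutral amine with its three methyl groups, and C1 stands on N3. The step drawn here, read from left to right, is a Curtius-type rearrangement of an N-acyl aminimide, the carbon group passing from the acyl carbon to nitrogen as the tertiary amine leaves.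

The saddle point and the minima on both sides were optimised at B3LYP-D3(BJ)/def2-SVP in gas phase, and each of the five other levels is a single point on those geometries. How high is the barrier at the geometry's own level? What does each single point give for the barrier and for the reaction energy? How far does each barrier stand from the one at the geometry's own level?

Unless something else is named, an energy here is an electronic energy at B3LYP-D3(BJ)/def2-SVP in the gas phase, and a barrier is counted from the reactant at its lowest located minimum. The geometry's own level comes first, and there the step has a barrier of 37.0 kcal/mol in electronic energy above the reactant at its lowest located minimum at B3LYP-D3(BJ)/def2-SVP in the gas phase. The first single point takes away the dispersion term and changes the basis set, and it gives a barrier of 33.3 kcal/mol in electronic energy above the reactant at its lowest located minimum at B3LYP/6-31G(d)//B3LYP-D3(BJ)/def2-SVP in the gas phase. With the dispersion term back on that basis set, the calculation arrives at a barrier of 35.3 kcal/mol in electronic energy above the reactant at its lowest located minimum at B3LYP-D3(BJ)/6-31G(d)//B3LYP-D3(BJ)/def2-SVP in the gas phase. The third single point carries a barrier of 37.5 kcal/mol in electronic energy above the reactant at its lowest located minimum at PBE0-D3(BJ)/def2-TZVP//B3LYP-D3(BJ)/def2-SVP in the gas phase. For the fourth, the saddle point stands at a barrier of 38.9 kcal/mol in electronic energy above the reactant at its lowest located minimum at ωB97X-D/def2-TZVP//B3LYP-D3(BJ)/def2-SVP in the gas phase. The fifth single point yields a barrier of 41.9 kcal/mol in electronic energy above the reactant at its lowest located minimum at M06-2X/6-311+G(d,p)//B3LYP-D3(BJ)/def2-SVP in the gas phase.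

Now the reaction energies. The geometry's own level shows a -16.6 kcal/mol reaction energy in electronic energy between the separate, relaxed molecules of the two sides at B3LYP-D3(BJ)/def2-SVP in the gas phase, and the first single point shows a -20.8 kcal/mol reaction energy in electronic energy between the separate, relaxed molecules of the two sides at B3LYP/6-31G(d)//B3LYP-D3(BJ)/def2-SVP in the gas phase. The second and third single points give a -13.2 kcal/mol reaction energy in electronic energy between the separate, relaxed molecules of the two sides at B3LYP-D3(BJ)/6-31G(d)//B3LYP-D3(BJ)/def2-SVP in the gas phase and a -15.2 kcal/mol reaction energy in electronic energy between the separate, relaxed molecules of the two sides at PBE0-D3(BJ)/def2-TZVP//B3LYP-D3(BJ)/def2-SVP in the gas phase. The fourth and fifth give a -17.6 kcal/mol reaction energy in electronic energy between the separate, relaxed molecules of the two sides at ωB97X-D/def2-TZVP//B3LYP-D3(BJ)/def2-SVP in the gas phase and a -12.0 kcal/mol reaction energy in electronic energy between the separate, relaxed molecules of the two sides at M06-2X/6-311+G(d,p)//B3LYP-D3(BJ)/def2-SVP in the gas phase.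

Now the shifts of the barrier, taken in the same order of levels. For the first single point, going from B3LYP-D3(BJ)/def2-SVP to B3LYP/6-31G(d)//B3LYP-D3(BJ)/def2-SVP, in electronic energy in the gas phase, lowers the barrier, counted from the reactant at its lowest located minimum, by 3.7 kcal/mol. For the second, going from B3LYP-D3(BJ)/def2-SVP to B3LYP-D3(BJ)/6-31G(d)//B3LYP-D3(BJ)/def2-SVP, in electronic energy in the gas phase, lowers the barrier, counted from the reactant at its lowest located minimum, by 1.7 kcal/mol. For the third, going from B3LYP-D3(BJ)/def2-SVP to PBE0-D3(BJ)/def2-TZVP//B3LYP-D3(BJ)/def2-SVP, in electronic energy in the gas phase, moves the barrier, counted from the reactant at its lowest located minimum, by 0.5 kcal/mol, which counts as about the same. For the fourth, going from B3LYP-D3(BJ)/def2-SVP to ωB97X-D/def2-TZVP//B3LYP-D3(BJ)/def2-SVP, in electronic energy in the gas phase, raises the barrier, counted from the reactant at its lowest located minimum, by 1.9 kcal/mol. For the fifth, going from B3LYP-D3(BJ)/def2-SVP to M06-2X/6-311+G(d,p)//B3LYP-D3(BJ)/def2-SVP, in electronic energy in the gas phase, raises the barrier, counted from the reactant at its lowest located minimum, by 4.9 kcal/mol.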